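I read the drawing: `C/[N+:9]([O-:3])=[CH:5]/C1CC1.COC(=O)C[C:1]#[CH:4]>>COC(=O)C[C:1]1=[CH:4][C@@H:5](C2CC2)[N:9](C)[O:3]1`. C5 carries a hydrogen and a cyclopropyl group and is double-bonded to N9. N9 carries a methyl group and O3, with a formal positive charge on N9 and a negative one on O3. In the other molecule, C4 is the terminal alkyne carbon and bears a hydrogen. C1 carries a methylene joined to the ester group. So C5-C4 forms, O3-C1 forms, C1-C4 drops to a double bond, and C5-N9 drops to a single bond. The drawn product has a ring of five atoms.

As drawn, from left to right, this step is a 1,3-dipolar cycloaddition of a nitrone to an alkyne.

The forecaster judged the alkyne essentially unactivated. It reasoned that the methylene would insulate the ester from C1 and leave only a mild inductive pull. The forecaster thought the cyclopropyl group would give a little donation and no strong activation. The forecaster pictured a moderate frontier orbital gap. The barrier should get no strong help from either partner. From the bonds one would expect a strongly exothermic step. The forecaster reasoned that two new sigma bonds would release considerable energy in exchange for one pi bond from each partner. The forecaster thought the weak nitrogen-oxygen bond of the ring would take back only part of that.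

Now I need numbers: unless something else is named, an energy here is an electronic energy at ωB97M-V/def2-TZVP on geometries from B3LYP-D3(BJ)/def2-SVP in the gas phase and a barrier is counted from the separated molecules. I take the bare climb as my reference, and the calculation gives a barrier that comes to 10.1 kcal/mol above the separated molecules, in electronic energy at ωB97M-V/def2-TZVP//B3LYP-D3(BJ)/def2-SVP in the gas phase. The blind forecast of 18.5 kcal/mol for the barrier in electronic energy above the separated molecules at ωB97M-V/def2-TZVP//B3LYP-D3(BJ)/def2-SVP in the gas phase turned out 8.4 kcal/mol too high.

Zero-point energy comes next, and with it I reach a barrier that comes to 11.4 kcal/mol above the separated molecules, in electronic energy with zero-point energy at ωB97M-V/def2-TZVP//B3LYP-D3(BJ)/def2-SVP in the gas phase. Enthalpy is my next stop. The barrier, counted from the separated molecules, moves by 0.6 kcal/mol when enthalpy takes the place of electronic energy at B3LYP-D3(BJ)/def2-SVP in the gas phase: the two values count as about the same. Then free energy, where I write down a barrier that comes to 25.1 kcal/mol above the separated molecules, in free energy (harmonic, 1 atm) at ωB97M-V/def2-TZVP//B3LYP-D3(BJ)/def2-SVP in the gas phase.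

The treatment of low modes after Grimme places each vibration's entropy between that of a harmonic oscillator and that of a free rotor, closer to the rotor the softer the vibration, while zero-point energy and enthalpy stay harmonic. With that treatment I arrive at a barrier that comes to 25.5 kcal/mol above the separated molecules, in free energy (low modes after Grimme, 1 atm) at ωB97M-V/def2-TZVP//B3LYP-D3(BJ)/def2-SVP in the gas phase.

The standard state is the last setting I change. In the harmonic treatment, that change brings a barrier that comes to 23.2 kcal/mol above the separated molecules, in free energy (harmonic, 1 M) at ωB97M-V/def2-TZVP//B3LYP-D3(BJ)/def2-SVP in the gas phase. With the low modes after Grimme, it brings a barrier that comes to 23.6 kcal/mol above the separated molecules, in free energy (low modes after Grimme, 1 M) at ωB97M-V/def2-TZVP//B3LYP-D3(BJ)/def2-SVP in the gas phase.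

Now where the step leads. The step has a reaction energy of -52.3 kcal/mol between the separate, relaxed molecules of the two sides, in electronic energy at ωB97M-V/def2-TZVP//B3LYP-D3(BJ)/def2-SVP in the gas phase. The blind forecast of -37.0 kcal/mol for the reaction energy in electronic energy between the separate, relaxed molecules of the two sides at ωB97M-V/def2-TZVP//B3LYP-D3(BJ)/def2-SVP in the gas phase turned out 15.3 kcal/mol too high. The path has a reaction energy of -41.6 kcal/mol between the minima at the two ends of the path, in electronic energy at ωB97M-V/def2-TZVP//B3LYP-D3(BJ)/def2-SVP in the gas phase. I also note a reaction energy of -37.1 kcal/mol between the minima at the two ends of the path, in electronic energy at B3LYP-D3(BJ)/def2-SVP in the gas phase.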